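Which bonds change in this step, and how high is its barrier?

Start with what sits at the reacting atoms in `C[S@@:2](=[O:1])[S:3][CH2:5]c1cccc(F)c1>>C[S:2][OH:1].Fc1cccc([CH:5]=[S:3])c1`. S2 carries a methyl group, the oxygen O1 and the neighbouring sulfur S3, and it is drawn with a defined configuration. S3 links S2 to C5. C5 is a methylene carbon bearing H5, a second hydrogen and a phenyl ring, and that ring has a fluorine meta to C5.

As drawn, from left to right, this step is a syn elimination of a thiosulfinate over five centres, giving a thiocarbonyl compound and a sulfenic acid.

H5 passes from C5 to O1: H5-C5 breaks and H5-O1 forms. S3-S2 breaks, and the molecule comes apart into two. S2-O1 drops to a single bond, and C5-S3 rises to a double bond. The sulfenic acid `C[S:2][OH:1]` holds S2, O1 and H5, and the thiocarbonyl compound `Fc1cccc([CH:5]=[S:3])c1` holds C5, S3 and the fluorophenyl ring. At the saddle point the reacting atoms O1, S2, S3, C5 and H5 form a ring of five atoms.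

The barriers told here are electronic energies, all at B3LYP-D3(BJ)/def2-SVP; every structure stays as optimised in the gas phase; a solvent model changes the energy alone; as its zero a barrier has the reactant at its lowest located minimum. For this step the calculation gives a barrier of 15.4 kcal/mol in a conductor-like polarizable continuum model of acetonitrile and of 14.8 kcal/mol in the SMD (solvation model based on density) continuum model of acetonitrile, and the shift is -0.6 kcal/mol. In the class as counted, 89 steps, this change of model moves the barrier by -0.5 kcal/mol in the median; -0.7 kcal/mol to -0.3 kcal/mol covers eight of ten steps; this step, itself counted, lies within that span. Where a further step of this class comes in, the class's rule gives that step's barrier in the SMD model of acetonitrile as the one in the conductor-like model of acetonitrile less 0.5 kcal/mol; the margin that goes with the estimate is 0.2 kcal/mol (so far does the span reach from its median); what the margin covers is the shift's spread among the counted steps, not a model's error. On the present step 15.4 kcal/mol less 0.5 kcal/mol comes out at 14.9 kcal/mol, and the calculation in the SMD model of acetonitrile has 14.8 kcal/mol, and that leaves 0.1 kcal/mol, inside the margin; the barrier in the conductor-like model of acetonitrile, left as it is, lies 0.6 kcal/mol from the value computed in the SMD model of acetonitrile. Oxidised sulfur needs a larger basis than def2-SVP. On the same geometries the more reliable ωB97M-V/def2-TZVP puts this step's gas-phase barrier 10.5 kcal/mol higher than B3LYP-D3(BJ)/def2-SVP does.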